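First look at the structures: `c1cc(oc1)-c1n[c:1]([Cl:2])nc2c1ncn2Cc1cc(c(cc1)Cl)Cl.C[S-:3]>>[Cl-:2].[c:1]1(nc(c2c(n1)n(Cc1ccc(c(c1)Cl)Cl)cn2)-c1ccco1)[S:3]C`. The forecaster thought of C1 as strongly electrophilic because both flanking ring nitrogens could take up the negative charge of an attack. The change drawn is an attack by an anionic nucleophile at an aromatic carbon that bears a halogen. Two bonds matter to a chemist reading this drawing: C1-S3 forms and Cl2-C1 breaks. The furan ring and the dichlorobenzyl group are drawn the same on both sides.

It reasoned that the fused imidazole ring would spread the charge further, while the furyl group should offset this slightly. The forecaster judged the thiolate sulfur to be a soft nucleophile and chloride to be a good leaving group. It pictured a single transition state that would look like a shallow addition adduct. The forecaster reasoned that the exchange should release energy. It expected C1-S3 to be stretched beyond its final length at that transition state. It also expected Cl2-C1 to be stretched beyond its length in the reactant. The forecaster assumed that the anion would be well bound to the ring molecule and that the barrier would be paid from that bound state. It reasoned that strong ring activation should pull the barrier down, and it reasoned that a stabilized thiolate anion should push it back up.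

The origin of both geometries and energies is OrbMol v2, which is a neural network potential. For everything below, values are gas-phase electronic energy, measured from the two partners' complex, where nothing else is named.

What is the price of this step? The step comes out with a barrier that comes to 19.1 kcal/mol. The blind forecast of 11.0 kcal/mol for the barrier came out 8.1 kcal/mol too low. The energy balance of the step is a -33.4 kcal/mol reaction energy between the path's two minima, the products lying together as one complex. A single starting conformer lies behind the barrier.

Now for the geometry of the two bonds. Bond orders (Wiberg) and charges are those of GFN2-xTB. On the sulfur side, the computation shows C1-S3 of length 1.77 Å in the path's last minimum and a C1-S3 distance of 2.45 Å in the transition structure. The forecast of 2.15 Å for C1-S3 lay 0.30 Å too short. Alongside that distance stands a C1-S3 bond order of 0.37.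

The chlorine side shows a Cl2-C1 bond order of 0.92. Its distances are a Cl2-C1 distance of 1.75 Å at the reactant end and a Cl2-C1 distance of 1.77 Å in the transition state. The guess of 2.00 Å for Cl2-C1 ended up 0.23 Å too long. The potential was built to copy ωB97M-V with def2-TZVPD. A fit to DFT on like steps lowered the energy of the saddle point by three tenths of a kcal/mol.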